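`[Cu:3]<-1([B:5]2OCCO2)(<-[CH:1](=[CH2:4]1)[C@@H]1OC(=N[C@H]1SC(C)=O)c1ccc(Br)cc1)<-[P:2](C(C)(C)C)(C(C)(C)C)C(C)(C)C`

The organic partner is a vinyl oxazoline whose alkene, C1-C4, lies side-on on Cu3. C1 carries the five-membered ring through the ring carbon beside oxygen, and that ring also bears a thioacetate group and a para-bromophenyl group. The step leads from this copper boryl complex to an alkyl copper complex: `[Cu:3]<-1([B:5]2OCCO2)(<-[CH:1](=[CH2:4]1)[C@@H]1OC(=N[C@H]1SC(C)=O)c1ccc(Br)cc1)<-[P:2](C(C)(C)C)(C(C)(C)C)C(C)(C)C>>[Cu:3]([C@@H:1]([CH2:4][B:5]1OCCO1)[C@H]1[C@H](SC(C)=O)N=C(c2ccc(Br)cc2)O1)<-[P:2](C(C)(C)C)(C(C)(C)C)C(C)(C)C`. At the start Cu3 carries tri-tert-butylphosphine and a boryl group. The boron sits in a five-membered ring built on an ethylene bridge between its oxygens. What happens here is the shift of a boryl group from copper to the end carbon of a bound alkene. As the drawing has it, C4-B5 forms while Cu3-B5 and Cu3-C4 break. In the end form, Cu3 sits on C1 and keeps the phosphine, while C4 is a methylene group carrying the boron ring. Energies and geometries were taken from a neural network potential named OrbMol v2; OrbMol v2 aims to copy ωB97M-V/def2-TZVPD, and a small network trained at that level on like steps corrected both geometries and energies. All three points were treated with paired spins, as a singlet. The drawing set the direction of addition, the calculation did not choose it, and the direction that puts Cu3 on C4 is not told here, and no other reactive group of the molecule was tried.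

The forecaster had the structures, the type of step, the method and a remark on the start, and no number. The forecaster reasoned that the empty p orbital on boron and the electron-rich copper-boron bond would carry the boryl group readily onto the terminal carbon C4, with copper staying on C1, where the electron-withdrawing ring could best hold negative charge. It judged that the strongly donating phosphine kept the boryl group nucleophilic, while its large cone loosened the hold on the alkene in the start and hindered the secondary alkyl developing at C1, effects it took to cancel roughly. It expected an early saddle point, the step being strongly downhill, with boron already bonding to C4 through its empty orbital and the copper-boron bond only modestly stretched. It set the barrier by comparison with related carbene-supported copper boryl insertions. It reasoned that the product traded a copper-boron bond and a pi bond for strong carbon-boron and copper-carbon sigma bonds, and that the alkyl complex, linear at copper, relieved crowding, with perhaps some further help from a nearby nitrogen or oxygen contact.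

Energies are gas-phase electronic energy, counted from the starting minimum. The path from the start crosses a 7.9 kcal/mol barrier. The path started from a single initial conformer. For the barrier the guess stood at 11.0 kcal/mol, 3.1 kcal/mol too high. The step ends 28.3 kcal/mol below its start, and the guess for end minus start, -24.0 kcal/mol, lay 4.3 kcal/mol too high.

The lengths around the metal follow. Cu3-B5 runs from 2.03 Å in the reactant form to 2.05 Å in the transition state. The forecast of 2.15 Å for Cu3-B5 in the transition structure ended up 0.10 Å too long. Cu3-C4 runs from 2.02 Å through 1.98 Å at the saddle point to 2.92 Å. Cu3-C1 is 2.01 Å at the saddle, against 2.10 Å in the reactant form and 1.96 Å in the product form. Cu3-P2 moves from 2.27 Å in the reactant form to 2.19 Å in the transition structure and to 2.22 Å in the product form. In the organic partner, the picture is this. C1-C4 passes from 1.39 Å in the reactant form to 1.48 Å at the saddle point and to 1.55 Å in the product form. In the product form C4-B5 measures 1.56 Å. No length is given for C4-B5 at the saddle point, where the method is less sure.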